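Student: When this azide adds across the methylcyclopropene, which nitrogen ends up on the methyl-bearing carbon, and how high is the barrier each way?

Let us begin with what the drawings tell us. The azide is `Fc1ccc([N:7]=[N+:8]=[N-:6])cc1`. N7 carries the fluorophenyl ring, N8 is the central nitrogen with the formal positive charge, and N6 is the terminal nitrogen with the formal negative charge. The partner is `C[C:5]1=[CH:1]C1`, a ring of three carbons. Its double bond joins C5 and C1. C5 bears the methyl group, and C1 bears only a hydrogen. The third ring carbon is a methylene group and takes no part.

Both outer nitrogens must bond to the two alkene carbons, so there are two ways to pair them. On the path called methyl-bearing carbon at substituted nitrogen, N7-C5 forms and N6-C1 forms, and the product is `C[C@:5]12C[C@H:1]1[N:6]=[N:8][N:7]2c1ccc(F)cc1`. On the path called methyl-bearing carbon at terminal nitrogen, N7-C1 forms and N6-C5 forms, and the product is `C[C@@:5]12C[C@@H:1]1[N:7](c1ccc(F)cc1)[N:8]=[N:6]2`. In each case the reacting atoms make a ring of five atoms at the transition state, and the alkene bond between C5 and C1 drops to a single bond, as does the azide's double bond between N7 and N8.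

What would one say from the structures alone? A forecaster reasoned that N7 should be the nucleophilic end of the azide and N6 the electrophilic end. It thought that the methyl group would push electron density toward C1, and that C5 could carry a partial positive charge with the methyl group's help. Pairing the ends by that logic, the forecaster expected that the path with the methyl-bearing carbon at the substituted nitrogen would have the lower barrier. The forecaster judged that the nearness of the aryl group to the methyl group should matter little for a small methyl group.

Now to the calculation, and a word on conventions: what follows is electronic energy at ωB97M-V/def2-TZVP on geometries from B3LYP-D3(BJ)/def2-SVP in the gas phase wherever nothing else is named, with each barrier counted from the separated molecules. On the question of the two barriers, the blind forecast that the methyl-bearing carbon at substituted nitrogen path would have the lower barrier does not hold: the barrier in electronic energy above the separated molecules at ωB97M-V/def2-TZVP//B3LYP-D3(BJ)/def2-SVP in the gas phase on the methyl-bearing carbon at terminal nitrogen path, 15.1 kcal/mol, and that on the methyl-bearing carbon at substituted nitrogen path, 14.5 kcal/mol, are about the same. Set side by side, the barrier in electronic energy above the separated molecules at ωB97M-V/def2-TZVP//B3LYP-D3(BJ)/def2-SVP in the gas phase of the methyl-bearing carbon at substituted nitrogen path and that of the methyl-bearing carbon at terminal nitrogen path lie 0.6 kcal/mol apart, which counts as about the same.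

Next we walk to each saddle point in turn. For how far a bond has come, the bond orders are of Wiberg's kind, in the IAO basis, at B3LYP-D3(BJ)/def2-SVP. Take the methyl-bearing carbon at substituted nitrogen path: N6-C1 at the transition state of the methyl-bearing carbon at substituted nitrogen path, 2.19 Å, is shorter than N7-C5, 2.30 Å. There N7-C5 has covered 22% of the way to its product bond order at the transition state of the methyl-bearing carbon at substituted nitrogen path, and N6-C1 has covered 28% of the way to its product bond order.

Then turn to the methyl-bearing carbon at terminal nitrogen path, where N7-C1 at the transition state of the methyl-bearing carbon at terminal nitrogen path, 2.26 Å, and N6-C5, 2.23 Å, are about the same. In bond-order terms, N7-C1 has covered 24% of the way to its product bond order at the transition state of the methyl-bearing carbon at terminal nitrogen path, and N6-C5 has covered 26% of the way to its product bond order. The calculation's reading of that pair is that N6-C5 and N7-C1 are about equally far along at the transition state of the methyl-bearing carbon at terminal nitrogen path. As to where the saddle points lie along the way, the transition state is early in both paths.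

What about the energy of the products? Here the reaction energy in electronic energy between the separate, relaxed molecules of the two sides at ωB97M-V/def2-TZVP//B3LYP-D3(BJ)/def2-SVP in the gas phase on the methyl-bearing carbon at substituted nitrogen path, -54.3 kcal/mol, is higher than that on the methyl-bearing carbon at terminal nitrogen path, -55.5 kcal/mol.

You may also ask what the geometry's own method says about the barriers: the barrier in electronic energy above the separated molecules at B3LYP-D3(BJ)/def2-SVP in the gas phase on the methyl-bearing carbon at terminal nitrogen path, 9.9 kcal/mol, and that on the methyl-bearing carbon at substituted nitrogen path, 9.1 kcal/mol, are about the same.

That brings us back to your question about which nitrogen gets the methyl-bearing carbon: the methyl-bearing carbon at substituted nitrogen path and the methyl-bearing carbon at terminal nitrogen path lie too close to name a winner.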